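`CO[CH:2]=[C:8]=O.C1C[CH:5]=[CH:6]O1`

What has to change for these two molecules to become one? C2-C5 forms and C8-C6 forms, and nothing is marked as breaking. The partners are `CO[CH:2]=[C:8]=O`, where C2 carries the methoxy group and C8 the terminal oxygen, and `C1C[CH:5]=[CH:6]O1`, a five-membered ring in which C6 stands next to the ring oxygen. In the drawn structures C2-C8 drops to a single bond, and C6-C5 drops to a single bond as well. C2, C8, C6 and C5 then make up a four-membered ring in `CO[C@@H:2]1[C:8](=O)[C@@H:6]2OCC[C@H:5]12`, joined to the five-membered ring along C6-C5.

That is what the drawing tells. It is silent on the height of the climb, and a height means nothing until its conventions are fixed. Here, energies are given in electronic energy at B3LYP-D3(BJ)/def2-SVP in the gas phase, unless something else is named, and a barrier is counted from the separated molecules.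

How high is the saddle point at the level where it was located? The optimisation leads to a 9.8 kcal/mol barrier in electronic energy above the separated molecules at B3LYP-D3(BJ)/def2-SVP in the gas phase. And what lies on the product side? For the bicyclic ketone the calculation finds a reaction energy of -35.4 kcal/mol in electronic energy between the separate, relaxed molecules of the two sides at B3LYP-D3(BJ)/def2-SVP in the gas phase.

A sceptic now asks how firmly these values belong to the step and how firmly to the level that produced them. The structures are left as they were found, and the energies are taken anew on them.

What does the other basis set give, with the method otherwise kept? The answer is a 13.3 kcal/mol barrier in electronic energy above the separated molecules at B3LYP-D3(BJ)/def2-TZVP//B3LYP-D3(BJ)/def2-SVP in the gas phase, and in electronic energy in the gas phase, the change from B3LYP-D3(BJ)/def2-SVP to B3LYP-D3(BJ)/def2-TZVP//B3LYP-D3(BJ)/def2-SVP raises the barrier, counted from the separated molecules, by 3.5 kcal/mol. On the product side stands a reaction energy of -28.0 kcal/mol in electronic energy between the separate, relaxed molecules of the two sides at B3LYP-D3(BJ)/def2-TZVP//B3LYP-D3(BJ)/def2-SVP in the gas phase.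

What remains is the third level. It returns a 15.2 kcal/mol barrier in electronic energy above the separated molecules at M06-2X/def2-TZVP//B3LYP-D3(BJ)/def2-SVP in the gas phase, beside a reaction energy of -32.9 kcal/mol in electronic energy between the separate, relaxed molecules of the two sides at M06-2X/def2-TZVP//B3LYP-D3(BJ)/def2-SVP in the gas phase. How wide is the gap to the geometry's own level? As computed, in electronic energy in the gas phase, the change from B3LYP-D3(BJ)/def2-SVP to M06-2X/def2-TZVP//B3LYP-D3(BJ)/def2-SVP raises the barrier, counted from the separated molecules, by 5.4 kcal/mol.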